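In `CO/[CH:6]=[CH:8]/[CH2:3][B:2](OC)OC` the boron atom B2 bears two methoxy groups and the methylene carbon C3. C3 is joined to C8, and C8 is double-bonded to C6, which carries a methoxy group of its own. The partner `[CH2:4]=[O:5]` has only hydrogen atoms on C4. To reach `CO[C@H:6]([CH:8]=[CH2:3])[CH2:4][O:5][B:2](OC)OC`, C6-C4 forms and B2-O5 forms, while C3-B2 breaks. C8-C3 rises to a double bond, C6-C8 drops to a single bond, and O5-C4 drops to a single bond. At the transition state the reacting atoms B2, C3, C8, C6, C4 and O5 make up a ring of six atoms in a chair shape.

From the structures alone, the forecaster reasoned that the small aldehyde with its open carbon should react readily. It reasoned that boron with two alkoxy groups should still pull electron density out of the carbonyl group as O5 comes near, so that the barrier should stay low. The forecaster thought that the methoxy group on C6 would make the alkene richer in electrons but would also get in the way at the new bond, and it expected these influences to cancel. For the reaction energy the forecaster argued from bond bookkeeping: a weak carbonyl pi bond and a carbon-boron bond would be traded for a strong boron-oxygen bond and a carbon-carbon single bond, so the products should lie below the reactants.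

A word on conventions comes before any energy: the level is ωB97M-V/def2-TZVP//B3LYP-D3(BJ)/def2-SVP in the gas phase and the energies are given in electronic energy, unless something else is named; a barrier is counted from the separated molecules. For the allyl transfer the calculation finds a barrier of 4.0 kcal/mol in electronic energy above the separated molecules at ωB97M-V/def2-TZVP//B3LYP-D3(BJ)/def2-SVP in the gas phase. On the height of the saddle point, the blind forecast of 13.0 kcal/mol for the barrier in electronic energy above the separated molecules at ωB97M-V/def2-TZVP//B3LYP-D3(BJ)/def2-SVP in the gas phase came out 9.0 kcal/mol too high. Across the whole step the products stand at a reaction energy of -45.8 kcal/mol in electronic energy between the separate, relaxed molecules of the two sides at ωB97M-V/def2-TZVP//B3LYP-D3(BJ)/def2-SVP in the gas phase. The blind forecast of -29.0 kcal/mol for the reaction energy in electronic energy between the separate, relaxed molecules of the two sides at ωB97M-V/def2-TZVP//B3LYP-D3(BJ)/def2-SVP in the gas phase came out 16.8 kcal/mol too high.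

The same saddle point can also be counted from another starting point. The two partners form a complex on their way to the ring, and from there the climb comes out as a barrier of 11.0 kcal/mol in electronic energy above the complex of the two partners at ωB97M-V/def2-TZVP//B3LYP-D3(BJ)/def2-SVP in the gas phase. At the level of the geometry itself, counted from the complex of the two partners the barrier in electronic energy at B3LYP-D3(BJ)/def2-SVP in the gas phase is 9.8 kcal/mol higher than counted from the separated molecules. The depth of the complex is no sharp number here: in a double-zeta basis close partners borrow each other's basis functions, and that lowers both the complex and the transition state by a few kcal/mol against the separated molecules.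

Next comes the level of theory on unchanged geometries: the barrier in electronic energy above the separated molecules in the gas phase, always with the saddle point and the minima on both sides as optimised at B3LYP-D3(BJ)/def2-SVP, comes to -2.2 kcal/mol at B3LYP-D3(BJ)/def2-SVP, 3.7 kcal/mol at B3LYP-D3(BJ)/def2-TZVP, 1.5 kcal/mol at M06-2X/6-311+G(d,p) and 4.0 kcal/mol at ωB97M-V/def2-TZVP. Against the geometry's own level, going from B3LYP-D3(BJ)/def2-SVP to B3LYP-D3(BJ)/def2-TZVP//B3LYP-D3(BJ)/def2-SVP, in electronic energy in the gas phase, raises the barrier, counted from the separated molecules, by 5.9 kcal/mol. With the other functional, going from B3LYP-D3(BJ)/def2-SVP to M06-2X/6-311+G(d,p)//B3LYP-D3(BJ)/def2-SVP, in electronic energy in the gas phase, raises the barrier, counted from the separated molecules, by 3.7 kcal/mol.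

The medium is the remaining setting. For the polar solvent, going from the gas phase to the SMD (solvation model based on density) continuum model of acetonitrile at B3LYP-D3(BJ)/def2-SVP, in electronic energy, moves the barrier, counted from the separated molecules, by 0.0 kcal/mol, which counts as about the same. For the nonpolar one, going from the gas phase to the SMD (solvation model based on density) continuum model of toluene at B3LYP-D3(BJ)/def2-SVP, in electronic energy, moves the barrier, counted from the separated molecules, by 0.0 kcal/mol, which counts as about the same.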